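Let us put the reaction on the board and read it slowly: `C[N+:5](=[CH2:8])[CH2-:9].C[C:7]#[C:4]C(F)F>>C[N:5]1[CH2:8][C:7](C)=[C:4](C(F)F)[CH2:9]1`. The partner `[CH2:8]=[N+:5]([CH2-:9])C` has N5 in the middle, with a methyl group on it and a methylene end on each side: C8 is double-bonded to N5, and C9 carries the formal negative charge. The other partner, `C[C:7]#[C:4]C(F)F`, has the triple bond C7-C4, with a methyl group on C7 and a difluoromethyl group on C4. We see two bonds form, C8-C7 and C9-C4. The drawn product `C[C:7]1=[C:4](C(F)F)[CH2:9][N:5](C)[CH2:8]1` is a five-membered ring. In it C7 and C4 share a double bond, and the N5-C8 double bond has become a single bond.

Now the one change. We replace a hydrogen on C8 by an acetyl group, which gives `[CH2-:9]/[N+:5](C)=[CH:8]\[C:1](C)=[O:2]`, with C1 as the carbonyl carbon and O2 as its oxygen. C8 is an atom that gains a bond, and the acetyl group sits right on it. We call the two the hydrogen member and the acetyl member.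

What would one expect from these structures alone? The forecaster reasoned that the hydrogen member should have a high filled orbital and undelocalized charge on C8 and C9. It expected both carbons to be strongly nucleophilic toward C7 and C4. In the acetyl member the carbonyl group on C8 would pull electron density into its oxygen. That pull should stabilize the reactant and lower its filled orbital. It should also reduce the nucleophilicity of C8 just where C8 must bond to C7. The forecaster concluded that the hydrogen member would have the lower barrier; it guessed the size of the gap as well.

The setting, unless another is named: electronic energy, ωB97M-V/def2-TZVP//B3LYP-D3(BJ)/def2-SVP, the gas phase, with a barrier measured from the complex of the two partners. The blind forecast that the hydrogen member would have the lower barrier holds: the barrier in electronic energy above the complex of the two partners at ωB97M-V/def2-TZVP//B3LYP-D3(BJ)/def2-SVP in the gas phase for the acetyl member, 12.5 kcal/mol, is higher than that for the hydrogen member, 3.1 kcal/mol. On the size of the gap, the blind forecast of 5.0 kcal/mol for the gap by which the hydrogen member would lie below the other, both barriers taken in electronic energy above the complex of the two partners at ωB97M-V/def2-TZVP//B3LYP-D3(BJ)/def2-SVP in the gas phase, came out 4.4 kcal/mol too small. With the acetyl group on C8, the barrier in electronic energy above the complex of the two partners at ωB97M-V/def2-TZVP//B3LYP-D3(BJ)/def2-SVP in the gas phase of the acetyl member lies 9.4 kcal/mol above that of the hydrogen member.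

Now we look at each transition state, and we go bond by bond. We begin at the carbon that carries the change, with the forming bond at C8. C8-C7 at the transition state of the hydrogen member, 2.55 Å, and that bond at the transition state of the acetyl member, 2.56 Å, are about the same. Then we walk across to the methylene end at C9, the atom that stays bare in both members. C9-C4 at the transition state of the hydrogen member, 2.56 Å, is longer than that bond at the transition state of the acetyl member, 2.29 Å.

How far have these bonds come? By bond order is meant the Wiberg bond order in the IAO basis, at B3LYP-D3(BJ)/def2-SVP. The mean share of their change in bond order that the two forming bonds have made at the transition state of the hydrogen member, 16%, is smaller than that at the transition state of the acetyl member, 22%. Within the hydrogen member, C8-C7 and C9-C4 are about equally far along at the transition state of the hydrogen member. How evenly do the two bonds change in each member? The synchronicity at the transition state of the acetyl member, 0.84, is smaller than that at the transition state of the hydrogen member, 0.96. Where along the path do the two saddle points stand? The transition state is early in both members. And where does the step end? The reaction energy in electronic energy between the minima at the two ends of the path at ωB97M-V/def2-TZVP//B3LYP-D3(BJ)/def2-SVP in the gas phase for the hydrogen member, -83.2 kcal/mol, is lower than that for the acetyl member, -61.2 kcal/mol.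

Does the C9-C4 distance at the transition state go along with the barrier here?

In this pair the lower barrier in electronic energy above the complex of the two partners at ωB97M-V/def2-TZVP//B3LYP-D3(BJ)/def2-SVP in the gas phase goes with the longer C9-C4 distance at the transition state.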